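`N#C[C:6]#[N+:1][O-:3].COC(=O)[CH:8]=[C:9](C)C>>COC(=O)[C@@H:8]1[O:3][N:1]=[C:6](C#N)[C:9]1(C)C`

`N#C[C:6]#[N+:1][O-:3].C[C:9](C)=[CH:8]C#N>>C[C:9]1(C)[C:6](C#N)=[N:1][O:3][C@H:8]1C#N`

As drawn, from left to right, either reaction is a 1,3-dipolar cycloaddition of a nitrile oxide to an alkene.

The methoxycarbonyl member and the cyano member differ in one group, the substituent on C8 of the alkene: a methoxycarbonyl group in the methoxycarbonyl member, a cyano group in the cyano member. The dipole is the same molecule in each: a nitrile oxide in which O3 carries the formal negative charge, N1 the formal positive charge, and C6, triply bonded to N1, a cyano group of its own. The alkene has two methyl groups on C9 and, on C8, a hydrogen and the varied group. Two bonds form, C6-C9 and O3-C8, and no bond breaks as drawn. C9-C8 drops to a single bond, and C6-N1 drops to a double bond. The varied group stands directly on C8, an atom that gains a new bond, and stays attached to it in the product. The products are isoxazolines, rings of five atoms running O3, N1, C6, C9, C8, with N1 double-bonded to C6. Each ring has a cyano group on C6, two methyl groups on C9, and on C8 a hydrogen and the varied group. C8 is a stereocentre, drawn with one configuration.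

A gap is called only where it is larger than 1.0 kcal/mol; the zero of both barriers is the separated molecules; the numbers compared are electronic energies in the gas phase; no structure is optimised anew for either level: the geometries are those of B3LYP-D3(BJ)/def2-SVP.

The methoxycarbonyl member's barrier stands at 18.2 kcal/mol and the cyano member's at 20.9 kcal/mol at M06-2X/def2-TZVP, a gap of 2.7 kcal/mol with the methoxycarbonyl member as the lower.

The methoxycarbonyl member comes to a barrier of 14.7 kcal/mol at ωB97M-V/def2-TZVP, the cyano member to one of 17.4 kcal/mol: the methoxycarbonyl member has the lower barrier, by 2.7 kcal/mol.

With the change of level the methoxycarbonyl member's barrier moves by -3.5 kcal/mol and the cyano member's by -3.5 kcal/mol; the gap, the cyano member's barrier less the methoxycarbonyl member's, stays at +2.7 kcal/mol: unchanged to the tenth.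

Taking the counted pairs of the class together, 865 pairs of 961 reactions, the median size of a barrier's move is 3.1 kcal/mol, that of a gap's move 0.2 kcal/mol; 0.6 kcal/mol or less is the move of eight gaps in ten; counted over the 479 pairs whose gap is called at M06-2X/def2-TZVP: the same order at ωB97M-V/def2-TZVP in 462, the other order in none, too close to call in 17; the count takes in this pair too.

Turning to a further pair of the class, what the gap is at M06-2X/def2-TZVP serves as the estimate at ωB97M-V/def2-TZVP, and eight of ten stay within 0.6 kcal/mol of that; against a gap's 0.2 kcal/mol, a barrier's own median move is 3.1 kcal/mol: twice as much or more; these numbers are on the change of level alone, not on how true either level is.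

This pair's own move of the gap, 0.0 kcal/mol, lies within the 0.6 kcal/mol that covers eight cases of ten; the pair's order holds: the methoxycarbonyl member has the lower barrier at M06-2X/def2-TZVP and at ωB97M-V/def2-TZVP.

How often such an estimate holds was counted on some computed cases of the class; for further cases it may hold less often.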